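Question: how high is the barrier for the fragmentation of `C=C(C(=O)CO)N(C)N` into `C=C=C(O)CO` and `C=NN`, and what does its transition state look like?

The forecaster could see the structures, the list of bonds that change, and the method; it could see no number from the calculation. The labelled reaction is `N[N:6]([C:5]([C:2](CO)=[O:4])=[CH2:1])[CH3:8]>>OC[C:2]([OH:4])=[C:5]=[CH2:1].N[N:6]=[CH2:8]`. Read from the drawing, a hydrogen of the methyl group on N6 moves to the carbonyl oxygen: C8-H8 breaks and O4-H8 forms. In the same step N6-C5 breaks, and the molecule falls into two fragments. The reacting atoms H8, C8, N6, C5, C2 and O4 make a ring of six atoms.

On the barrier, the forecaster reasoned that the hydrogen would have to leave an unactivated methyl carbon, so the bond to it should be strong; this premise is mistaken, as these C-H bonds are α to nitrogen, which weakens them. It reasoned further, also mistakenly, that the starting material should be stabilised by conjugation between the amino nitrogen and the carbonyl group, and that this conjugation would have to be given up along the path; the lone pair of N6 is in fact conjugated with the alkene, not with the carbonyl. The forecaster thought that the cumulated enol product would be a high-energy tautomer. The forecaster judged that the terminal amino group might help slightly. From these points it expected a barrier of the kind it thought usual for thermal fragmentations of this type.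

On the look of the saddle point, the forecaster assumed that the step would cost energy and that the carbon-nitrogen bond would be reluctant to leave. The forecaster concluded that the transition state should therefore be late. It expected the carbon-nitrogen bond to be stretched past the middle of its breaking, and it expected the hydrogen to stand closer to oxygen than to carbon.

Now the calculation, geometry to begin with. The starting minimum has an N6-C5 distance of 1.37 Å at the reactant end of the path and a C8-H8 distance of 1.10 Å. The calculation locates a saddle point with a single imaginary frequency of 868i cm-1, and its distances are 1.38 Å for O4-H8 and 1.26 Å for C8-H8 and 2.44 Å for N6-C5 at the transition state. The guess that the hydrogen would stand closer to oxygen than to carbon does not hold. How far each bond has gone needs a definition: by bond order is meant the Wiberg bond order in the IAO basis, by charge the IAO charge, at B3LYP-D3(BJ)/def2-SVP. By that count, N6-C5 has covered 83% of the way to its product bond order at the transition state. For the hydrogen transfer, C8-H8 has covered 39% of the way to its product bond order, and O4-H8 has covered 36% of the way to its product bond order. As an overall figure, the three forming and breaking bonds have made 53% of their change in bond order on average. The motion along the imaginary mode belongs to the hydrogen: O4-H8 makes up 59% of the stretching of the three forming and breaking bonds in the imaginary mode, and N6-C5 makes up 1% of the stretching of the three forming and breaking bonds in the imaginary mode.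

Next the energies, with their convention: energies are given in electronic energy at M06-2X/def2-TZVP//B3LYP-D3(BJ)/def2-SVP in the gas phase, unless something else is named, and a barrier is counted from the minimum at the reactant end of the path. The calculation gives a barrier of 68.4 kcal/mol in electronic energy above the minimum at the reactant end of the path at M06-2X/def2-TZVP//B3LYP-D3(BJ)/def2-SVP in the gas phase. For the whole step it gives a reaction energy of 32.7 kcal/mol in electronic energy between the minima at the two ends of the path at M06-2X/def2-TZVP//B3LYP-D3(BJ)/def2-SVP in the gas phase.

The verdicts, item by item. On the barrier: the blind forecast of 45.0 kcal/mol for the barrier in electronic energy above the minimum at the reactant end of the path at M06-2X/def2-TZVP//B3LYP-D3(BJ)/def2-SVP in the gas phase came out 23.4 kcal/mol too low. On the oxygen-hydrogen distance: the blind forecast of 1.25 Å for O4-H8 at the transition state came out 0.13 Å too short, which counts as a hit. On the carbon-nitrogen distance: the forecast of 2.00 Å for N6-C5 came out 0.44 Å too short. On the position of the saddle point along the path: the blind forecast that the transition state would be late does not hold: the saddle point is central.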